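`Cl/[CH:5]=[CH:3]/[CH:7]=[CH2:2].C=CC(=O)[CH:4]=[CH2:6]`

Bonds to make: C2-C4 forms and C5-C6 forms. No bond is cut outright. In the same step C7-C3 rises to a double bond, while C2-C7, C3-C5 and C4-C6 each drop to a single bond. That is the whole ledger for `Cl/[CH:5]=[CH:3]/[CH:7]=[CH2:2].C=CC(=O)[CH:4]=[CH2:6]>>C=CC(=O)[C@@H:4]1[CH2:2][CH:7]=[CH:3][C@H:5](Cl)[CH2:6]1`.

Reading the partners off the drawings. The diene is `Cl/[CH:5]=[CH:3]/[CH:7]=[CH2:2]`: four carbons in a row, C5, C3, C7, C2, with chlorine on C5 and an unsubstituted methylene end at C2. The other partner is `C=CC(=O)[CH:4]=[CH2:6]`, a ketone with a vinyl group on each side of the carbonyl carbon. Only one of the two vinyl groups takes part, the one made of C4 and C6; C4 is the carbon attached to the carbonyl group, C6 is the free methylene end. The second vinyl group is carried along unchanged into `C=CC(=O)[C@@H]1CC=C[C@H](Cl)C1`.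

Regiochemistry as drawn: the methylene end C2 goes to C4, and the chlorine-bearing C5 goes to C6. In the product the ring carbon with chlorine and the ring carbon with the acyl group are both stereocentres, with C6 as the methylene between them.

At the saddle point the reacting atoms form a ring of six atoms, the approach is endo, and the diene is s-cis. The saddle point and the minima on both sides were optimised at B3LYP-D3(BJ)/def2-SVP in the gas phase; the other levels are single points on those geometries.

Questions to keep for later. How high is the barrier at the geometry's own level? What does going to each of the other levels do to that number, and by how much? Convention before any energy: barriers are counted from the separated molecules; unless something else is named they are given in electronic energy, in the gas phase, at B3LYP-D3(BJ)/def2-SVP.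

Shifts come before the barriers, starting with the level nearest in name to the geometry's own. In the calculation, going from B3LYP-D3(BJ)/def2-SVP to B3LYP/6-31G(d)//B3LYP-D3(BJ)/def2-SVP, in electronic energy in the gas phase, raises the barrier, counted from the separated molecules, by 10.6 kcal/mol. Next level: going from B3LYP-D3(BJ)/def2-SVP to M06-2X/6-311+G(d,p)//B3LYP-D3(BJ)/def2-SVP, in electronic energy in the gas phase, raises the barrier, counted from the separated molecules, by 3.4 kcal/mol. For the remaining one, going from B3LYP-D3(BJ)/def2-SVP to ωB97X-D/6-311+G(d,p)//B3LYP-D3(BJ)/def2-SVP, in electronic energy in the gas phase, raises the barrier, counted from the separated molecules, by 6.1 kcal/mol.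

Now the barriers themselves, same order of levels. The reference value for this step is a barrier in electronic energy above the separated molecules at B3LYP-D3(BJ)/def2-SVP in the gas phase that comes to 8.9 kcal/mol. On the same geometries, the next entry is a barrier in electronic energy above the separated molecules at B3LYP/6-31G(d)//B3LYP-D3(BJ)/def2-SVP in the gas phase that comes to 19.5 kcal/mol. After that comes a barrier in electronic energy above the separated molecules at M06-2X/6-311+G(d,p)//B3LYP-D3(BJ)/def2-SVP in the gas phase that comes to 12.3 kcal/mol. The remaining entry for this saddle point is a barrier in electronic energy above the separated molecules at ωB97X-D/6-311+G(d,p)//B3LYP-D3(BJ)/def2-SVP in the gas phase that comes to 15.1 kcal/mol.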